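Study notes on one step: `C(C)(C)(n1c([C@H](c2c3cc(OC)ccc3ncc2)[N:3](C)C)nnn1)C.[Br:1][CH2:6]C=C>>c1cc2c(cc1OC)c(ccn2)[C@@H](c1nnnn1C(C)(C)C)[N+:3]([CH2:6]C=C)(C)C.[Br-:1]`.

Bonds in play: N3-C6 forms and C6-Br1 breaks. What happens here is a halide displacement at carbon by a tertiary amine. N3 carries two methyl groups and one stereogenic carbon. That carbon bears a methoxy-substituted quinoline and a tetrazole ring, and the tetrazole has a tert-butyl group on nitrogen. C6 is a methylene group between a vinyl group and Br1. In the product, N3 has four carbon neighbours and a formal positive charge, and Br1 is a bromide anion.

Open questions for me: How long are N3-C6 and C6-Br1 at the saddle, and what angle do N3, C6 and Br1 make there? How far has each bond changed? Which partner gives up electrons? How high is the barrier?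

Geometry comes next. On the reactant side, the allyl bromide has C6-Br1 of length 1.96 Å at the start of the path. The optimised saddle structure shows 2.00 Å for N3-C6 and 2.58 Å for C6-Br1 at the saddle, with an angle N3-C6-Br1 of 165° at the saddle. The product side has N3-C6 measuring 1.53 Å at the product end of the path.

Now, how far has each bond changed? A note on terms: charges and Wiberg bond orders are from GFN2-xTB. The calculation shows N3-C6 with a bond order of 0.35 at the saddle point and C6-Br1 with a bond order of 0.44.

Which way does charge go between the two partners? In the charges, the substrate has given up charge at the saddle point and the allyl bromide has taken up charge at the transition state.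

Last question: the height.

A neural network potential named OrbMol v2 yielded both energies and geometries. For the energy, numbers mean gas-phase free energy (298 K, 1 atm, low modes after Grimme), measured from the complex of the two partners, if nothing else is said. For this step the calculation gives a barrier that comes to 31.4 kcal/mol. One initial conformer underlies the barrier. The potential aims to copy ωB97M-V with def2-TZVPD.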